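`F[C:7]([CH:6]=[CH2:5])=[CH2:8].C[C:2]#[C:9]C#N>>C[C:2]1=[C:9](C#N)[CH2:8][C:7](F)=[CH:6][CH2:5]1`

`FC(F)(F)[C:7]([CH:6]=[CH2:5])=[CH2:8].C[C:2]#[C:9]C#N>>C[C:2]1=[C:9](C#N)[CH2:8][C:7](C(F)(F)F)=[CH:6][CH2:5]1`

The two reactions drawn here belong to one class: read from left to right, each is a Diels-Alder reaction with an alkyne as the dienophile.

In both the fluoro member and the trifluoromethyl member the partner is one alkyne, with a methyl group on C2 and a cyano group on C9, and the diene is the four-carbon chain C5, C6, C7, C8, with its double bonds at C5-C6 and C7-C8. Two bonds form in each reaction, C5-C2 and C8-C9, and no bond breaks outright. C2-C9 drops from a triple to a double bond, C5-C6 and C7-C8 each drop to a single bond, and C6-C7 rises to a double bond. The one change lies on C7: the fluoro member has a fluorine atom there, and the trifluoromethyl member has a trifluoromethyl group, attached through its carbon. C7 forms no new bond of its own. It stands directly next to C8, an end of the new bond C8-C9, and C6 separates it from C5. Each product is a six-membered carbon ring running C2, C9, C8, C7, C6, C5, with methylene carbons at C5 and C8 and with its double bonds at C2-C9 and C6-C7. The group on C7 stays in place on the ring.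

The zero of both barriers is the separated molecules; the level and the medium stay the same throughout: B3LYP-D3(BJ)/def2-SVP, in the gas phase; at 1.0 kcal/mol or less a gap counts as too close to call; one set of geometries, from B3LYP-D3(BJ)/def2-SVP, serves both kinds of energy, and the harmonic frequencies come from there too; a free energy here means 298.15 K and an ideal gas at 1 atm for every molecule; two freely moving molecules have become one body at the saddle point, which trades translation and rotation for vibration, and the free energy counts this trade where the electronic energy does not.

In electronic energy one finds a barrier of 19.4 kcal/mol for the fluoro member and of 16.9 kcal/mol for the trifluoromethyl member: the two lie 2.5 kcal/mol apart, and the trifluoromethyl member has the lower barrier.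

In free energy, the fluoro member has a barrier of 32.3 kcal/mol and the trifluoromethyl member one of 29.3 kcal/mol, a gap of 3.0 kcal/mol with the trifluoromethyl member as the lower.

From electronic energy to free energy the fluoro member's barrier moves by +12.9 kcal/mol and the trifluoromethyl member's by +12.4 kcal/mol; taken as the trifluoromethyl member's barrier less the fluoro member's, the gap is -2.5 kcal/mol in electronic energy and -3.0 kcal/mol in free energy, a move of 0.5 kcal/mol.

Taking the counted pairs of the class together, 215 pairs of 239 reactions, the same change of the kind of energy moves a barrier by 12.5 kcal/mol in the median and a pair's gap by 0.4 kcal/mol, sizes without sign; eight of ten gaps move by 0.7 kcal/mol or less; 138 of the pairs have a gap that is called in electronic energy: in free energy the order is kept in 126 of these, turned round in none and too close to call in 12; this pair is among those counted.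

If a further pair of this class is in question, the gap in free energy is estimated as the gap in electronic energy, plus or minus 0.7 kcal/mol in eight cases of ten; against a gap's 0.4 kcal/mol, a barrier's own median move is 12.5 kcal/mol: twice as much or more; these numbers are on the change of the kind of energy alone, not on how true the harmonic treatment is.

Worked on this pair: a move of 0.5 kcal/mol, within the allowance of 0.7 kcal/mol; the order of the two holds, with the trifluoromethyl member the lower in electronic energy as in free energy.

How often such an estimate holds was counted on some computed cases of the class; for further cases it may hold less often.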